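Same in both reactions: a four-membered ring ketone carrying a methyl group, and one bond that breaks to open the ring. As drawn, the 3-pyridyl member runs `C[C@@H:8]1[C:9](=O)[CH:7]=[C:2]1c1cccnc1>>C/[CH:8]=[C:2](\c1cccnc1)[CH:7]=[C:9]=O`, and the chloro member runs `C[C@H:8]1[C:9](=O)[CH:7]=[C:2]1Cl>>C/[CH:8]=[C:2](\Cl)[CH:7]=[C:9]=O`. Reading the labels, the ring runs C9 (the carbonyl carbon), C7, C2, C8 and back to C9, with the methyl group on C8 and the ring double bond between C7 and C2.

C9-C8 breaks. The product is an open chain: C2-C8 rises to a double bond, C7-C2 drops to a single bond, and C9-C7 gains double-bond character, leaving a ketene at the end of the chain.

One thing differs, the group on C2: in one member a pyridine ring bound through carbon, in the other a chlorine atom. Counting outward from the group, C2 carries it, C7 and C8 are one bond off, and C9 is two bonds off. The group therefore sits next to one end of the breaking bond, on an atom that belongs to neither end. C2 is also the shared atom of C7-C2 and C2-C8.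

Open questions for a group in that spot. How high is the barrier in each member? Where does the saddle point stand on the path between ring and chain? What charge sits on the two ends of the breaking bond? Where does each step end?

Energies, then, and the convention for all of them: unless something else is named, an energy here is an electronic energy at ωB97M-V/def2-TZVP on geometries from B3LYP-D3(BJ)/def2-SVP in the gas phase, and a barrier is counted from the reactant at its lowest located minimum. Across the pair, from the 3-pyridyl member to the chloro member the barrier in electronic energy above the reactant at its lowest located minimum at ωB97M-V/def2-TZVP//B3LYP-D3(BJ)/def2-SVP in the gas phase goes down by 1.4 kcal/mol, from 27.8 kcal/mol to 26.4 kcal/mol.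

Now the saddle points. The bond to ask about is C9-C8, the one bond that breaks, with C8 the end joined to C2. Charges and bond orders need a convention of their own: the bond orders are of Wiberg's kind, in the IAO basis and the charges are IAO charges, at B3LYP-D3(BJ)/def2-SVP. Where on the path does each saddle point stand? The transition state is central in both members. And what do the two ends of the breaking bond carry in each member? The two members are about the same in the charge on C9 and the charge on C8, all at the transition state.

Next the end of the path, the open chain with its ketene. For where each step ends, the reaction energy in electronic energy between the separate, relaxed molecules of the two sides at ωB97M-V/def2-TZVP//B3LYP-D3(BJ)/def2-SVP in the gas phase for the 3-pyridyl member, 1.5 kcal/mol, is higher than that for the chloro member, -1.5 kcal/mol.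

One more pair of barriers to keep beside the first. The barrier in electronic energy above the reactant at its lowest located minimum at B3LYP-D3(BJ)/def2-SVP in the gas phase for the chloro member, 22.8 kcal/mol, is lower than that for the 3-pyridyl member, 25.0 kcal/mol.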